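The ring in which the bonds change has five atoms, and the reaction as drawn labels each of them: `c1csc([C:5]#[N+:4][O-:6])c1.c1csc([C:9]#[CH:3])c1>>c1csc(-[c:5]2[n:4][o:6][cH:3][c:9]2-c2cccs2)c1`. C5, N4 and O6 belong to `[O-:6][N+:4]#[C:5]c1cccs1`, a chain of carbon, nitrogen and oxygen with a positive formal charge on N4 and a negative formal charge on O6. C9 and C3 belong to `[CH:3]#[C:9]c1cccs1`, where a triple bond joins them and C3 carries the terminal hydrogen. C5 and C9 each bear a sulfur-containing ring, and both of these rings stay on the same atoms in the product `c1csc(-[c:9]2[cH:3][o:6][n:4][c:5]2-c2cccs2)c1`. Two bonds form, C5-C9 and O6-C3, and they close the new ring. No atom leaves, so the product holds every atom of both reactants. The step drawn here, read from left to right, is a 1,3-dipolar cycloaddition of a nitrile oxide to an alkyne.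

How high is the saddle point between these structures, and how does the quoted height depend on the kind of energy? Where does the path end? The level is ωB97M-V/def2-TZVP//B3LYP-D3(BJ)/def2-SVP in the gas phase, the energies are given in electronic energy and a barrier is counted from the separated molecules, unless something else is named. The bare electronic energy stands at the start of the series, and the calculation gives the step a 13.6 kcal/mol barrier above the separated molecules, in electronic energy at ωB97M-V/def2-TZVP//B3LYP-D3(BJ)/def2-SVP in the gas phase. Each figure that comes next belongs to the same saddle point and the same separated molecules; what changes is the kind of energy. Zero-point energy is the next term, and with it the step has a 14.1 kcal/mol barrier above the separated molecules, in electronic energy with zero-point energy at ωB97M-V/def2-TZVP//B3LYP-D3(BJ)/def2-SVP in the gas phase. Enthalpy then gives a 13.8 kcal/mol barrier above the separated molecules, in enthalpy at ωB97M-V/def2-TZVP//B3LYP-D3(BJ)/def2-SVP in the gas phase. The move to free energy opens with the harmonic treatment, which gives a 26.6 kcal/mol barrier above the separated molecules, in free energy (harmonic, 1 atm) at ωB97M-V/def2-TZVP//B3LYP-D3(BJ)/def2-SVP in the gas phase. The treatment of low modes is a further choice, and the one after Grimme gives a 27.9 kcal/mol barrier above the separated molecules, in free energy (low modes after Grimme, 1 atm) at ωB97M-V/def2-TZVP//B3LYP-D3(BJ)/def2-SVP in the gas phase.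

One choice remains. A standard state is the reference concentration or pressure at which each species enters a free energy, and for dissolved molecules it is a fixed concentration. On that footing, the harmonic treatment gives a 24.7 kcal/mol barrier above the separated molecules, in free energy (harmonic, 1 M) at ωB97M-V/def2-TZVP//B3LYP-D3(BJ)/def2-SVP in the gas phase. The low modes after Grimme, on the same footing, give a 26.0 kcal/mol barrier above the separated molecules, in free energy (low modes after Grimme, 1 M) at ωB97M-V/def2-TZVP//B3LYP-D3(BJ)/def2-SVP in the gas phase.

Beyond the saddle point lies the product. The step has a reaction energy of -69.3 kcal/mol between the minima at the two ends of the path, in electronic energy at B3LYP-D3(BJ)/def2-SVP in the gas phase. The step has a reaction energy of -76.8 kcal/mol between the minima at the two ends of the path, in electronic energy at ωB97M-V/def2-TZVP//B3LYP-D3(BJ)/def2-SVP in the gas phase.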